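`C/N=C(\N)[CH:7]=[O:2]`

Three atoms make the ring at the saddle point: C7, O2 and H7. I start there. The reactant is `C/N=C(\N)C=O`, with labels `C/N=C(\N)[CH:7]=[O:2]`. C7 is the aldehyde carbon. It carries H7 and is doubly bonded to O2. Its third neighbour is the amidine carbon, which holds the amino group and the imine nitrogen with its methyl group.

Now the product, `C/N=C(\N)[C-:7]=[OH+:2]`. The former H7 sits on O2. C7 has no hydrogen and is drawn with a negative charge; O2 is drawn with a positive one. So I can read the changes directly. C7-H7 breaks. O2-H7 forms. The hydrogen moves from one atom to its direct neighbour, and that closes the ring of three at the transition state. The rest of the molecule keeps its drawn bonds. I commit to that: one hydrogen shift, one step.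

What do I want to know next? How high is the barrier for this shift? And how far does that number depend on the level chosen to evaluate it? I fix the convention before any energy: unless something else is named, an energy here is an electronic energy at B3LYP-D3(BJ)/def2-SVP in the gas phase, and a barrier is counted from the minimum at the reactant end of the path.

That is also the level at which the saddle point and both minima were optimised; every other level is a single point on those structures. For the climb from `C/N=C(\N)C=O` the calculation finds an 89.4 kcal/mol barrier in electronic energy above the minimum at the reactant end of the path at B3LYP-D3(BJ)/def2-SVP in the gas phase. The other end of the path, `C/N=C(\N)[C-]=[OH+]`, lies at a 59.5 kcal/mol reaction energy in electronic energy between the minima at the two ends of the path at B3LYP-D3(BJ)/def2-SVP in the gas phase.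

Now I go on to the second level. The computed value is then an 89.1 kcal/mol barrier in electronic energy above the minimum at the reactant end of the path at B3LYP/def2-SVP//B3LYP-D3(BJ)/def2-SVP in the gas phase. Set side by side, at B3LYP-D3(BJ)/def2-SVP, in electronic energy, the D3(BJ) dispersion term moves the barrier, counted from the minimum at the reactant end of the path, by 0.3 kcal/mol, which counts as about the same.

One level remains, with another functional and another basis set. Here the same shift of H7 has an 88.3 kcal/mol barrier in electronic energy above the minimum at the reactant end of the path at M06-2X/def2-TZVP//B3LYP-D3(BJ)/def2-SVP in the gas phase. For the reaction energy I get a 56.5 kcal/mol reaction energy in electronic energy between the minima at the two ends of the path at M06-2X/def2-TZVP//B3LYP-D3(BJ)/def2-SVP in the gas phase. What is the shift in the barrier against the geometry's own level? Set against B3LYP-D3(BJ)/def2-SVP, M06-2X/def2-TZVP//B3LYP-D3(BJ)/def2-SVP lowers the barrier, counted from the minimum at the reactant end of the path, by 1.1 kcal/mol, both in electronic energy in the gas phase.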